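`FC(F)[C:1]#[N+:9][S-:8].C[C:4](C)=[CH:2]CC#N`

Two methyl groups sit on C4 of the alkene `C[C:4](C)=[CH:2]CC#N`, while C2 carries one hydrogen and a chain that ends in a cyano group. Its partner is the dipole `FC(F)[C:1]#[N+:9][S-:8]`, the atoms C1, N9 and S8 in a row, drawn with a positive charge on N9 and a negative charge on S8, and here a difluoromethyl group sits on C1. The reaction of this member, with its reacting atoms labelled, is `FC(F)[C:1]#[N+:9][S-:8].C[C:4](C)=[CH:2]CC#N>>C[C:4]1(C)[C:1](C(F)F)=[N:9][S:8][C@H:2]1CC#N`. Two bonds form, C1-C4 and S8-C2. C4-C2 drops to a single bond, and C1-N9, drawn triple in the dipole, is drawn double in the ring. The product `CC1(C)C(C(F)F)=NS[C@H]1CC#N` holds a five-membered ring with sulfur and nitrogen side by side and three carbons as its other ring atoms.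

All five members share this alkene, these two new bonds and this ring, and the group on C1 is what differs. C1 is the dipole atom that meets C4, so the varied group stands directly on a reacting atom, and in the product it lies on the ring carbon next to C4 with its two methyl groups. S8, at the other end of the dipole, meets C2. The cyanomethyl member brings `N#CC[C:1]#[N+:9][S-:8]`, where a methylene carbon stands between C1 and a cyano group. The trifluoromethyl member brings `FC(F)(F)[C:1]#[N+:9][S-:8]`, with three fluorines on the carbon bound to C1, against two in the difluoromethyl member. The hydrogen member brings `[CH:1]#[N+:9][S-:8]`, with no carbon group on C1 at all, and the methyl member brings `C[C:1]#[N+:9][S-:8]`, whose group carries hydrogens alone. As drawn, the five fall into three kinds: two carry fluorine on the carbon bound to C1, one carries a cyano group on that carbon, and two, hydrogen and methyl, carry neither.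

The forecaster reasoned that the alkene would act as the electron-rich partner, with two methyl groups on C4 and only a remote cyano group. The dipole would then play the electron-poor role. The barrier should fall as the group on C1 pulls electron density out of the dipole and lowers its accepting orbital. It should rise when that group pushes density in. The forecaster judged that the fluorinated groups would withdraw strongly by induction, with trifluoromethyl the stronger of the two. The forecaster thought that cyanomethyl would withdraw more mildly, with its cyano group one carbon away. Hydrogen should be neutral, and methyl should be a weak donor. The forecaster assumed that this electronic effect would dominate the ordering. The forecaster expected that the barriers would rise in the sequence trifluoromethyl, difluoromethyl, cyanomethyl, hydrogen, methyl.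

Barriers are counted from the separated molecules; unless something else is named they are given in electronic energy, in the gas phase, at ωB97M-V/def2-TZVP//B3LYP-D3(BJ)/def2-SVP. With that settled, the five computed barriers can be set beside the sequence. The blind forecast that the barriers would rise in the order the trifluoromethyl member, the difluoromethyl member, the cyanomethyl member, the hydrogen member and the methyl member holds as far as the calculation tells them apart: in rising order of the barrier in electronic energy above the separated molecules at ωB97M-V/def2-TZVP//B3LYP-D3(BJ)/def2-SVP in the gas phase: the cyanomethyl member, 7.6 kcal/mol, and the trifluoromethyl member, 7.6 kcal/mol, and the difluoromethyl member, 8.1 kcal/mol, about the same; the hydrogen member, 10.6 kcal/mol; the methyl member, 12.2 kcal/mol. Over the five members the calculation gives a range of 4.6 kcal/mol between the lowest and the highest value of the barrier in electronic energy above the separated molecules at ωB97M-V/def2-TZVP//B3LYP-D3(BJ)/def2-SVP in the gas phase in the series. Beside it stands a range of 5.3 kcal/mol between the lowest and the highest value of the barrier in electronic energy above the separated molecules at B3LYP-D3(BJ)/def2-SVP in the gas phase in the series.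

The transition states come next, and with them the question of what else differs from member to member. Bond orders are Wiberg bond orders in the IAO basis, at B3LYP-D3(BJ)/def2-SVP. How far have the two new bonds come at these saddle points? C1-C4 stands at 27% of its change in bond order at the transition state of the trifluoromethyl member, and S8-C2 stands at 24% of its change in bond order. Among the fluorinated pair, the other case has C1-C4 stands at 28% of its change in bond order at the transition state of the difluoromethyl member, and S8-C2 stands at 24% of its change in bond order. Turning to the cyanomethyl member, C1-C4 stands at 30% of its change in bond order at the transition state of the cyanomethyl member, and S8-C2 stands at 27% of its change in bond order. For the hydrogen member, C1-C4 stands at 29% of its change in bond order at the transition state of the hydrogen member, and S8-C2 stands at 24% of its change in bond order. For the methyl member, C1-C4 stands at 30% of its change in bond order at the transition state of the methyl member, and S8-C2 stands at 28% of its change in bond order. The transition state is early in all five members.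

Distances at the saddle points are the following quantity, taken one bond at a time. For S8-C2, in rising order of the length of S8-C2 at the transition state: the methyl member, 2.69 Å; the cyanomethyl member, 2.76 Å; the difluoromethyl member, 2.81 Å, and the trifluoromethyl member, 2.81 Å, and the hydrogen member, 2.83 Å, about the same. For C1-C4 the optimised structures have a C1-C4 distance of 2.27 Å at the transition state of the difluoromethyl member, a C1-C4 distance of 2.26 Å at the transition state of the cyanomethyl member and a C1-C4 distance of 2.29 Å at the transition state of the trifluoromethyl member. Beside these stand a C1-C4 distance of 2.21 Å at the transition state of the hydrogen member and a C1-C4 distance of 2.25 Å at the transition state of the methyl member. Does the C1-C4 distance at the transition state go along with the barrier here? Among the five members, in four of the five pairs that differ in both, the lower barrier in electronic energy above the separated molecules at ωB97M-V/def2-TZVP//B3LYP-D3(BJ)/def2-SVP in the gas phase goes with the longer C1-C4 distance at the transition state, in the other one with the shorter; in two further pairs the barrier differs though that distance does not.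

The remaining quantity is the reaction energy. In the calculation, in rising order of the reaction energy in electronic energy between the separate, relaxed molecules of the two sides at ωB97M-V/def2-TZVP//B3LYP-D3(BJ)/def2-SVP in the gas phase: the trifluoromethyl member, -61.0 kcal/mol; the difluoromethyl member, -59.6 kcal/mol; the cyanomethyl member, -58.5 kcal/mol; the hydrogen member, -52.1 kcal/mol; the methyl member, -49.2 kcal/mol. Does the reaction energy go along with the barrier here? Among the five members, in every pair that differs in both, the lower barrier in electronic energy above the separated molecules at ωB97M-V/def2-TZVP//B3LYP-D3(BJ)/def2-SVP in the gas phase goes with the lower reaction energy between the separate, relaxed molecules of the two sides.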